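We want the bonds that have to be made and broken, so we put the step on the board: `C[C:9](C)([C:6](N)=[N+:1]=[CH-:8])[CH3:7]>>C[C:9](C)=[C:6](N)/[N:1]=[CH:8]\[CH3:7]`. C7-C8 forms and C7-C9 breaks. So the methyl carbon C7 leaves C9 and ends up on C8. Meanwhile C6-C9 rises to a double bond, and C6-N1 drops to a single bond. The drawn reactant carries a formal positive charge on N1 and a formal negative charge on C8, and the drawn product carries no formal charges. The amino group stays on C6, and two methyl groups stay on C9.

The saddle point of this step and the minima on both sides are optimised at B3LYP-D3(BJ)/def2-SVP in the gas phase. Every other level on our board is a single point on those three structures: B3LYP/def2-SVP, M06-2X/def2-TZVP and ωB97M-V/def2-TZVP. Two questions stand open. How high is the barrier for carrying C7 from C9 to C8? And how far does that number differ from level to level? Let us fix our terms: unless something else is named, an energy here is an electronic energy at B3LYP-D3(BJ)/def2-SVP in the gas phase, and a barrier is counted from the minimum at the reactant end of the path.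

We take the shifts ahead of the barriers themselves. We begin with B3LYP/def2-SVP, which keeps the basis set of the geometry's level. Here the calculation says that in electronic energy in the gas phase, the change from B3LYP-D3(BJ)/def2-SVP to B3LYP/def2-SVP//B3LYP-D3(BJ)/def2-SVP raises the barrier, counted from the minimum at the reactant end of the path, by 1.2 kcal/mol. Next on the board stands M06-2X/def2-TZVP, with another functional and another basis set. For this single point, in electronic energy in the gas phase, the change from B3LYP-D3(BJ)/def2-SVP to M06-2X/def2-TZVP//B3LYP-D3(BJ)/def2-SVP raises the barrier, counted from the minimum at the reactant end of the path, by 4.0 kcal/mol. Then we take ωB97M-V/def2-TZVP, a third functional on that same basis set. There, in electronic energy in the gas phase, the change from B3LYP-D3(BJ)/def2-SVP to ωB97M-V/def2-TZVP//B3LYP-D3(BJ)/def2-SVP raises the barrier, counted from the minimum at the reactant end of the path, by 3.0 kcal/mol.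

With the shifts on the board, we write down the barriers in the same order, with the geometry's own level at the head: the barrier in electronic energy above the minimum at the reactant end of the path in the gas phase, always with the saddle point and the minima on both sides as optimised at B3LYP-D3(BJ)/def2-SVP, comes to 56.3 kcal/mol at B3LYP-D3(BJ)/def2-SVP, 57.5 kcal/mol at B3LYP/def2-SVP, 60.3 kcal/mol at M06-2X/def2-TZVP and 59.3 kcal/mol at ωB97M-V/def2-TZVP.

And what does the whole step come to, from the reactant minimum to the product minimum? The calculation gives the step a -30.0 kcal/mol reaction energy in electronic energy between the minima at the two ends of the path at B3LYP-D3(BJ)/def2-SVP in the gas phase. Next comes a -30.4 kcal/mol reaction energy in electronic energy between the minima at the two ends of the path at B3LYP/def2-SVP//B3LYP-D3(BJ)/def2-SVP in the gas phase. The third entry on our board is a -31.8 kcal/mol reaction energy in electronic energy between the minima at the two ends of the path at M06-2X/def2-TZVP//B3LYP-D3(BJ)/def2-SVP in the gas phase. The closing entry is a -31.7 kcal/mol reaction energy in electronic energy between the minima at the two ends of the path at ωB97M-V/def2-TZVP//B3LYP-D3(BJ)/def2-SVP in the gas phase.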